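In `C[C:1]#[N+:2][O-:6].C[C:8](F)=[CH2:9]>>C[C:1]1=[N:2][O:6][CH2:9][C@@:8]1(C)F`, the bonds to be made are C1-C8 and O6-C9, while C1-N2 drops to a double bond and C8-C9 drops to a single bond. As drawn, from left to right, this step is a 1,3-dipolar cycloaddition of a nitrile oxide to an alkene. The left side holds acetonitrile oxide, `C[C:1]#[N+:2][O-:6]`, a chain of C1, N2 and O6 with a methyl group on C1, a formal positive charge on N2 and a formal negative charge on O6. Its partner, `[CH2:9]=[C:8](C)F`, is an alkene whose C8 bears a methyl group and a fluorine atom, and whose C9 is a methylene end. The right side holds `C[C:1]1=[N:2][O:6][CH2:9][C@@:8]1(C)F`, a five-membered ring of three carbons, one nitrogen and one oxygen. The formal charges of N2 and O6 are gone on this side. C8 now has four different neighbours, namely fluorine, a methyl group, C1 and C9, and is drawn with one defined configuration. All energies are electronic energies in the gas phase; a reaction energy is the difference between the separate, relaxed molecules of the two sides; one set of geometries, optimised at B3LYP-D3(BJ)/def2-SVP, serves both levels. The reaction energy of this step is -42.1 kcal/mol at M06-2X/def2-TZVP, -46.0 kcal/mol at ωB97M-V/def2-TZVP; that is a shift of -3.9 kcal/mol. For this class (1,539 counted steps), the median shift is -4.3 kcal/mol, with eight of ten between -5.1 kcal/mol and -3.3 kcal/mol; among those counted, this step lies inside that span. As to a further step of the class, the class's rule gives that step's reaction energy at ωB97M-V/def2-TZVP as the one at M06-2X/def2-TZVP less 4.3 kcal/mol, with a margin of 1.0 kcal/mol, as far as that span reaches from the median; the margin tells how well the one level can stand in for the other in this class, not how accurate either is. Applied to this step, the rule turns -42.1 kcal/mol into -46.4 kcal/mol (less 4.3 kcal/mol), against -46.0 kcal/mol at ωB97M-V/def2-TZVP; the two values lie 0.4 kcal/mol apart, inside the margin.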